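`CC[C@:4]1(C2CCCC2)[CH2:9][C:1](=O)[O:8]1`

Let us start with the molecule on the left of the board. It holds a four-membered ring. C4 carries an ethyl group and a cyclopentyl group, and it is bonded to the ring oxygen O8 and to the methylene carbon C9. C9 is bonded to C1, and C1 carries a carbonyl oxygen and closes the ring through O8. We write the whole change out: `CC[C@:4]1(C2CCCC2)[CH2:9][C:1](=O)[O:8]1>>CC[C:4](C1CCCC1)=[O:8].O=[C:1]=[CH2:9]`. The step drawn here, read from left to right, is a [2+2] cycloreversion of a beta-lactone to a ketene and a carbonyl compound. Reading across the arrow, C9-C4 breaks and O8-C1 breaks. C9-C1 rises to a double bond, and C4-O8 rises to a double bond. C4 and O8 leave in one molecule, C1 and C9 in the other.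

What stays open? How high is the saddle point between these two ends? What becomes of that height as we move from one kind of energy to the next? And where does the step end, relative to the reactant?

We fix our terms now: the level is ωB97M-V/def2-TZVP//B3LYP-D3(BJ)/def2-SVP in the gas phase and the energies are given in electronic energy, unless something else is named; a barrier is counted from the reactant at its lowest located minimum. We begin with the bare electronic energy. For this ring opening the calculation finds a barrier of 56.0 kcal/mol in electronic energy above the reactant at its lowest located minimum at ωB97M-V/def2-TZVP//B3LYP-D3(BJ)/def2-SVP in the gas phase. Next we bring in the zero-point term, and the step carries a barrier of 52.9 kcal/mol in electronic energy with zero-point energy above the reactant at its lowest located minimum at ωB97M-V/def2-TZVP//B3LYP-D3(BJ)/def2-SVP in the gas phase. Moving on to enthalpy, we write down a barrier of 53.4 kcal/mol in enthalpy above the reactant at its lowest located minimum at ωB97M-V/def2-TZVP//B3LYP-D3(BJ)/def2-SVP in the gas phase. With free energy, the step shows a barrier of 51.7 kcal/mol in free energy (harmonic, 1 atm) above the reactant at its lowest located minimum at ωB97M-V/def2-TZVP//B3LYP-D3(BJ)/def2-SVP in the gas phase. Treating the low modes differently, we arrive at a barrier of 52.1 kcal/mol in free energy (low modes after Grimme, 1 atm) above the reactant at its lowest located minimum at ωB97M-V/def2-TZVP//B3LYP-D3(BJ)/def2-SVP in the gas phase.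

One more choice remains on the board. The standard state of a free energy is the reference concentration at which each dissolved species is taken to be present. Changing it, the harmonic treatment gives a barrier of 51.7 kcal/mol in free energy (harmonic, 1 M) above the reactant at its lowest located minimum at ωB97M-V/def2-TZVP//B3LYP-D3(BJ)/def2-SVP in the gas phase. The Grimme treatment gives a barrier of 52.1 kcal/mol in free energy (low modes after Grimme, 1 M) above the reactant at its lowest located minimum at ωB97M-V/def2-TZVP//B3LYP-D3(BJ)/def2-SVP in the gas phase.

Where does the step lead? The step has a reaction energy in electronic energy between the minima at the two ends of the path at B3LYP-D3(BJ)/def2-SVP in the gas phase that comes to 21.2 kcal/mol. The step shows a reaction energy in electronic energy between the minima at the two ends of the path at ωB97M-V/def2-TZVP//B3LYP-D3(BJ)/def2-SVP in the gas phase that comes to 23.4 kcal/mol.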